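Notes for later, one step: `CC[C:1]#[N+:4][CH2-:8].N#CC[CH:3]=[CH2:5]>>CC[C:1]1=[N:4][CH2:8][CH2:5][C@@H:3]1CC#N`. Two bonds have to be made, C1-C3 and C8-C5, and as drawn no bond breaks. C3-C5, the double bond of the alkene, drops to a single bond, and C1-N4 drops from a triple to a double bond. C1, N4 and C8 come from one molecule, C3 and C5 from the other. As drawn, N4 carries the plus charge and C8, a methylene end, the minus charge; the product carries no formal charge. C1 has the ethyl group and C3 the cyanomethyl group on both sides of the arrow. The drawn product has a five-membered ring of C1, N4, C8, C5 and C3.

As drawn, from left to right, this step is a 1,3-dipolar cycloaddition of a nitrile ylide to an alkene.

The saddle point and the minima on both sides were optimised at B3LYP-D3(BJ)/def2-SVP, and every other level below is a single point on those geometries. Open questions for this one saddle point: how high is the barrier at the geometry's own level, what do the other two levels give, and how far does each of those lie from the first? And what becomes of the number when the zero moves from the separated molecules to the complex of the two partners?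

Convention for these notes: unless something else is named, an energy here is an electronic energy at B3LYP-D3(BJ)/def2-SVP in the gas phase and a barrier is counted from the separated molecules.

Start at the geometry's own level, where the calculation has a barrier that comes to 0.4 kcal/mol in electronic energy above the separated molecules at B3LYP-D3(BJ)/def2-SVP in the gas phase. The first single point yields a barrier that comes to 6.6 kcal/mol in electronic energy above the separated molecules at B3LYP/6-31G(d)//B3LYP-D3(BJ)/def2-SVP in the gas phase. The second single point, on the same structures, yields a barrier that comes to 3.4 kcal/mol in electronic energy above the separated molecules at M06-2X/def2-TZVP//B3LYP-D3(BJ)/def2-SVP in the gas phase.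

Now the other end of the step, the product against the two starting molecules. At the geometry's own level there is a -72.5 kcal/mol reaction energy in electronic energy between the separate, relaxed molecules of the two sides at B3LYP-D3(BJ)/def2-SVP in the gas phase. The first single point has a -68.4 kcal/mol reaction energy in electronic energy between the separate, relaxed molecules of the two sides at B3LYP/6-31G(d)//B3LYP-D3(BJ)/def2-SVP in the gas phase. The second has a -74.6 kcal/mol reaction energy in electronic energy between the separate, relaxed molecules of the two sides at M06-2X/def2-TZVP//B3LYP-D3(BJ)/def2-SVP in the gas phase.

Back to the barrier, each single point set against the geometry's own level. With B3LYP-D3(BJ)/def2-SVP as the reference, B3LYP/6-31G(d)//B3LYP-D3(BJ)/def2-SVP gives a barrier, counted from the separated molecules, that is 6.2 kcal/mol higher, in electronic energy in the gas phase. In the same terms, with B3LYP-D3(BJ)/def2-SVP as the reference, M06-2X/def2-TZVP//B3LYP-D3(BJ)/def2-SVP gives a barrier, counted from the separated molecules, that is 3.0 kcal/mol higher, in electronic energy in the gas phase.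

One thing is left at the geometry's own level: the zero. The reference can also be the complex of the two partners. From there the calculation has a barrier that comes to 7.1 kcal/mol in electronic energy above the complex of the two partners at B3LYP-D3(BJ)/def2-SVP in the gas phase. Counted from the complex of the two partners the barrier in electronic energy at B3LYP-D3(BJ)/def2-SVP in the gas phase is 6.7 kcal/mol higher than counted from the separated molecules. Keep basis-set superposition in mind: with a double-zeta basis, partners that sit close use each other's basis functions, so the complex and the saddle point both come out a few kcal/mol too low relative to the separated molecules.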